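A forecaster of this step has the drawing and the list of changing bonds in hand, and nothing at all that comes out of a calculation: no energy, no distance, no charge. The drawing is `C[Si:3](C)(C)[N:7]1C[C@@H](C(F)(F)F)[C:6]1=[O:5]>>C[Si:3](C)(C)[O:5][C:6]1=[N:7]C[C@H]1C(F)(F)F`. As drawn, from left to right, this step is a 1,3-shift of a silyl group from nitrogen to oxygen.

What can be read from that? Both sides hold a four-membered ring with a trifluoromethyl group on it. On the left, Si3 is bonded to N7, and O5 is a carbonyl oxygen on C6. On the right, Si3 is bonded to O5, and N7 is doubly bonded to C6. Si3-N7 breaks and Si3-O5 forms. N7-C6 rises to a double bond and C6-O5 drops to a single bond.

What has to be known beyond the drawing? Three things: how high the step is, how long the two bonds to silicon are at the transition state, and how far along the way that transition state stands.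

The forecaster pictured a cyclic transition state with silicon bridged between nitrogen and oxygen. It reasoned that silicon would readily expand its coordination. The bond to nitrogen should therefore survive in part as the bond to oxygen begins. Both partial bonds should be stretched past their equilibrium values. The forecaster expected Si3-O5 to be the shorter of the two, because oxygen would be the better partner for silicon. The forecaster reasoned that the barrier would be paid for by the cyclic transition state and by partly breaking a strong silicon-nitrogen bond. The forecaster concluded that the transition state would stand midway in the reorganisation of the bonds.

Each of those claims needs its number, and height comes up for questioning here. What follows is electronic energy at ωB97M-V/def2-TZVP on geometries from B3LYP-D3(BJ)/def2-SVP in the gas phase wherever nothing else is named, with each barrier counted from the minimum at the reactant end of the path. For the step as drawn, the calculation gives a barrier of 35.6 kcal/mol in electronic energy above the minimum at the reactant end of the path at ωB97M-V/def2-TZVP//B3LYP-D3(BJ)/def2-SVP in the gas phase. The blind forecast of 28.0 kcal/mol for the barrier in electronic energy above the minimum at the reactant end of the path at ωB97M-V/def2-TZVP//B3LYP-D3(BJ)/def2-SVP in the gas phase came out 7.6 kcal/mol too low.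

Where does the path end, measured against where it began? Next comes a reaction energy in electronic energy between the minima at the two ends of the path at ωB97M-V/def2-TZVP//B3LYP-D3(BJ)/def2-SVP in the gas phase that comes to 7.3 kcal/mol.

And the distances? The bond that breaks enters the path as Si3-N7 measuring 1.79 Å at the reactant end of the path. The optimised saddle point has Si3-N7 measuring 2.16 Å at the transition state. The forecast of 2.05 Å for Si3-N7 came out 0.11 Å too short, which counts as a hit. The bond that forms finishes the path as Si3-O5 measuring 1.74 Å at the product end of the path. Back at the saddle point, the oxygen side shows Si3-O5 measuring 2.12 Å at the transition state. The forecast of 1.95 Å for Si3-O5 came out 0.17 Å too short.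

Distances alone leave open how the electrons are shared out, so a further measure has to be defined. Bond orders are Wiberg bond orders in the IAO basis and charges are IAO charges, at B3LYP-D3(BJ)/def2-SVP. Silicon goes from 1.19 e on Si3 at the reactant end of the path to 1.20 e on Si3 at the transition state. Nitrogen goes from -0.45 e on N7 at the reactant end of the path to -0.41 e on N7 at the transition state. Oxygen goes from -0.44 e on O5 at the reactant end of the path to -0.50 e on O5 at the transition state.

What moves in the motion that crosses the saddle point? The structure has a single imaginary frequency of 275i cm-1. Si3-O5 makes up 66% of the stretching of the two forming and breaking bonds in the imaginary mode, and Si3-N7 makes up 34% of the stretching of the two forming and breaking bonds in the imaginary mode.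

How do the bonds behave along the whole path? Along the path the bonds change in one stage. Along the path Si3-O5 and Si3-N7 change together.

That leaves the last question, how far the reorganisation has come at the saddle point. The two bonds to silicon stand at Si3-O5 with a bond order of 0.34 at the transition state and Si3-N7 with a bond order of 0.41. Inside the ring the calculation has N7-C6 with a bond order of 1.50 and C6-O5 with a bond order of 1.40. Measured against the end of the path, Si3-O5 has covered 50% of the way to its product bond order, and Si3-N7 has covered 49% of the way to its product bond order. The two forming and breaking bonds have made 50% of their change in bond order on average. The blind forecast that the transition state would be central holds: this is a central transition state.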